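The forecaster thought first of a hydrogen shift inside one molecule. The structures are the reactant `[H]/[N:1]=[C:4](/C=O)[NH:3][CH3:8]` and the product `[O-]C=[C:4]([NH2:1])[NH:3][CH2+:8]`. As drawn, H8 sits on the methyl carbon C8 in the reactant and on the imine nitrogen N1 in the product. C8-H8 breaks and N1-H8 forms. N3 and C4 stand between the two atoms that exchange the hydrogen, and the product is drawn with a positive carbon and a negative oxygen.

The forecaster reasoned that the hydrogen would have to bridge a small ring at the transition state. It reasoned that the hydrogen could not lie on the line between C8 and N1, so the overlap there should be poor. Such a transfer was expected to be costly.

The forecaster argued that C8 would be left short of electrons once H8 is gone, and that only the lone pair of N3 could help it. It reasoned that the new amino group at N1 would push the pi electrons toward the oxygen. The product was therefore expected to be a charge-separated species, and the forecaster judged that it should lie above the neutral reactant in energy. The forecaster concluded that the transition state should be late, since an uphill step was thought to place it close to the product. It expected the bond from C8 to H8 to be stretched, and it expected the hydrogen to be somewhat closer to nitrogen than to carbon. The barrier was expected to be that of an uncatalysed shift made worse by charge separation.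

The saddle point and the energies at ωB97X-D3/def2-TZVP are those of the data set of Grambow, Pattanaik and Green: electronic energies in the gas phase, each side as the set optimised it. The set checked that the motion of the imaginary mode fits the bonds that change and reports no path followed down from the saddle point. Bond orders (Wiberg, IAO basis) and IAO charges are ours, at B3LYP-D3(BJ)/def2-SVP on the set's geometries, as is any energy named at that level.

At the saddle point the reacting atoms form a ring of five atoms: N1, C4, N3, C8 and H8. The motion there belongs to a single imaginary frequency of 1663i cm-1. The new bond comes next. The optimised saddle point has an N1-H8 distance of 1.30 Å at the transition state, to be set beside an N1-H8 distance of 1.01 Å in the product. On this bond to nitrogen, the blind forecast of 1.30 Å for N1-H8 at the transition state came out exactly right, which counts as a hit.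

The bond on the carbon side is C8-H8. The calculation finds a C8-H8 distance of 1.09 Å in the reactant and a C8-H8 distance of 1.51 Å at the transition state. The forecast of 1.40 Å for C8-H8 came out 0.11 Å too short, which counts as a hit.

How far has each bond come in bond order? The saddle point shows N1-H8 with a bond order of 0.51 and C8-H8 with a bond order of 0.42. As shares of the whole change: N1-H8 stands at 56% of its change in bond order, and C8-H8 stands at 56% of its change in bond order. Two of the bonds of the frame that only change their order are found as C8-N3 with a bond order of 1.17 and C4-N1 with a bond order of 1.31. In the drawings, C4-N1 and the carbon-oxygen bond go from double to single, and the bond from C4 to the formyl carbon goes from single to double; C8-N3 is drawn single on both sides, so its change shows only in the computed order. Regarding where the saddle point sits between the two sides, the blind forecast that the transition state would be late does not hold: the transition state is central.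

The charges on the carbon that gives up the hydrogen are -0.28 e on C8 in the reactant and -0.37 e on C8 at the transition state. The hydrogen itself carries 0.13 e on H8 in the reactant and 0.17 e on H8 at the transition state.

Now the energies. The step has a 27.3 kcal/mol reaction energy. For the way back the data set has a 32.5 kcal/mol reverse barrier above the product. In the forward direction the computed climb is a 59.7 kcal/mol barrier above the reactant. For this height, the blind forecast of 62.0 kcal/mol for the barrier came out 2.3 kcal/mol too high.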